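The ring in which the bonds change is read from the reaction as drawn, `[H]/[N:7]=[CH:3]/NC[CH3:5].C[CH:8]=[O:2]>>C[CH:8]1[O:2][CH:3]([NH2:7])NC[CH2:5]1`. At the saddle point the reacting atoms form a ring of six: C3, O2, C8, C5, H5 and N7.

What happens around that ring? C3 carries the double bond to N7, and C5 is the methyl end of the ethyl group on the other nitrogen. C8 and O2 are the carbonyl pair of acetaldehyde. Three bonds form: C8-C5, N7-H5 and C3-O2. C5-H5 breaks. C3-N7 drops to a single bond, and C8-O2 drops to a single bond.

Where do the structures come from? The saddle point and the minima on both sides were optimised at B3LYP-D3(BJ)/def2-SVP, and every other level here is a single point on those geometries. That leaves two things open. How high is the barrier at each level, and how far does each number lie from that of the geometry's own level?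

Start with the level of the optimisation. Energies are given in electronic energy at B3LYP-D3(BJ)/def2-SVP in the gas phase, unless something else is named, and a barrier is counted from the separated molecules. For this saddle point the calculation gives a barrier of 47.1 kcal/mol in electronic energy above the separated molecules at B3LYP-D3(BJ)/def2-SVP in the gas phase.

What does M06-2X/def2-TZVP make of the same structures? A single point there yields a barrier of 52.3 kcal/mol in electronic energy above the separated molecules at M06-2X/def2-TZVP//B3LYP-D3(BJ)/def2-SVP in the gas phase.

And ωB97M-V/def2-TZVP? This single point comes out at a barrier of 52.2 kcal/mol in electronic energy above the separated molecules at ωB97M-V/def2-TZVP//B3LYP-D3(BJ)/def2-SVP in the gas phase.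

How large is each shift, taking the levels in the same order? For the reaction at hand, going from B3LYP-D3(BJ)/def2-SVP to M06-2X/def2-TZVP//B3LYP-D3(BJ)/def2-SVP, in electronic energy in the gas phase, raises the barrier, counted from the separated molecules, by 5.2 kcal/mol.

The remaining level is next: going from B3LYP-D3(BJ)/def2-SVP to ωB97M-V/def2-TZVP//B3LYP-D3(BJ)/def2-SVP, in electronic energy in the gas phase, raises the barrier, counted from the separated molecules, by 5.1 kcal/mol.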